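`CC(C)(C)[C:5]1=[C:1](c2ccco2)[C:6](=[O:2])[C:7](=[O:3])[O:9]1>>CC(C)(C)[C:5]([C:1](c1ccco1)=[C:6]=[O:2])=[O:9].[C-:7]#[O+:3]`

`CC(C)(C)[C:5]1=[C:1](F)[C:6](=[O:2])[C:7](=[O:3])[O:9]1>>CC(C)(C)[C:5]([C:1](F)=[C:6]=[O:2])=[O:9].[C-:7]#[O+:3]`

The pair shown is made of two reactions of a single class: from left to right as drawn, a loss of carbon monoxide from a furan-2,3-dione to an alpha-oxoketene each time.

In both reactions the left-hand side is one molecule: a five-membered ring of C5, C1, C6, C7 and O9, with a tert-butyl group on C5, a carbonyl oxygen O2 on C6 and a carbonyl oxygen O3 on C7. The right-hand side is two molecules. One is carbon monoxide, made up of C7 and O3. The other is an open chain in which C5 carries the tert-butyl group and O9 as a ketone carbonyl, and C1 links C5 to C6, the ketene carbon that bears O2. Two bonds break, O9-C7 and C7-C6, and the ring is gone on the right-hand side. No pair of atoms is bonded on the right-hand side that is unbonded on the left-hand side; the new features are multiple bonds. O9-C5 rises to a double bond, C6-C1 rises to a double bond, and C1-C5 drops to a single bond. C7-O3, double on the left, is triple on the right, with formal charges on C7 and O3.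

The one changed group is the 2-furyl group in the 2-furyl member and the fluorine atom in the fluoro member. On the left-hand side it stands on C1, bonded directly to C5 and C6; C6 is one end of the broken C7-C6 bond, and O9 and C7 each lie two bonds from C1. On the right-hand side it stands on C1 of the open chain, between the ketene carbon C6 and the carbonyl carbon C5.

For both members the reaction energy is taken between the separate, relaxed molecules of the two sides, right-hand side less left-hand side; lower means more negative or less positive, and a lower member is named only where the two differ by more than 1.0 kcal/mol; the four numbers rest on the structures optimised in the gas phase; the four reaction energies are electronic energies, computed at B3LYP-D3(BJ)/def2-SVP.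

In the gas phase the reaction energy of the 2-furyl member is 24.6 kcal/mol and that of the fluoro member 28.6 kcal/mol; the 2-furyl member's reaction energy is the lower of the two, by 4.0 kcal/mol.

In a conductor-like polarizable continuum model of acetonitrile the 2-furyl member shows a reaction energy of 25.8 kcal/mol, the fluoro member one of 30.9 kcal/mol; the 2-furyl member's reaction energy is the lower of the two, by 5.1 kcal/mol.

Subtracting the 2-furyl member's reaction energy from the fluoro member's gives the energy of a formal exchange: the fluoro member's reaction forwards, the 2-furyl member's backwards.

From the gas phase to the conductor-like model of acetonitrile, +1.2 kcal/mol is the shift of the 2-furyl member's reaction energy and +2.3 kcal/mol that of the fluoro member's: the difference goes from +4.0 kcal/mol to +5.1 kcal/mol, a change of 1.1 kcal/mol.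

From 235 reactions of this class 341 pairs were formed and counted: the median sizes are 1.7 kcal/mol for the shift of a reaction energy and 0.4 kcal/mol for the change of a difference; in eight pairs out of ten the change stays at 1.0 kcal/mol or less; 196 pairs can be ranked in the gas phase, and in the conductor-like model of acetonitrile the ranking is unchanged in 185, reversed in 1 and lost, as too close, in 10; that count includes this pair.

For a pair of the class that was not counted, take the difference as it stands in the gas phase and use that value in the conductor-like model of acetonitrile: eight pairs out of ten stay within 1.0 kcal/mol; the lower member stays the lower in 185 of 196 pairs that can be ranked; single reaction energies are shifted at least twice as much, 1.7 kcal/mol against 0.4 kcal/mol in the median; what is measured is the change of medium, not the error of the continuum model.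

This pair: a change of 1.1 kcal/mol in the difference, outside the 1.0 kcal/mol that covers eight pairs in ten; in the gas phase as in the conductor-like model of acetonitrile, the lower reaction energy belongs to the 2-furyl member.

How often such an estimate holds was counted on some computed cases of the class; for further cases it may hold less often.

With the geometries unchanged, a better level, ωB97M-V/def2-TZVP, gives gas-phase reaction energies of +16.0 kcal/mol for the 2-furyl member and +22.1 kcal/mol for the fluoro member.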